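`C[Si](C)(C)O/[C:9](=[CH:2]/[O:5][C:8](C)=O)[C:4](C)=[O:1]>>C[Si](C)(C)O/[C:9]([CH:2]=[O:5])=[C:4](\C)[O:1][C:8](C)=O`

`CC(C)C/[C:9](=[CH:2]/[O:5][C:8](C)=O)[C:4](C)=[O:1]>>CC(C)C/[C:9]([CH:2]=[O:5])=[C:4](\C)[O:1][C:8](C)=O`

The two reactions shown share their class: either one, taken from left to right as drawn, is a 1,5-shift of an acyl group between the two oxygens of an enol ester of a 1,3-dicarbonyl compound.

One change separates the two reactions: the group on C9 is a trimethylsiloxy group in the trimethylsiloxy member, joined through its oxygen, and an isobutyl group in the isobutyl member, joined through its methylene end. The rest of these notes covers both members at once. Left-hand side: an enol ester that also carries a ketone. C9 is double-bonded to C2, C2 carries O5, O5 carries the acyl carbon C8, and C4 is the ketone carbon with O1 as its carbonyl oxygen. Right-hand side: an enol ester that carries an aldehyde. C8 is on O1, C4 is the enol carbon, and C2 with O5 is the aldehyde group. New on the right is O1-C8; gone from the left is O5-C8. C2-O5 rises to a double bond and C4-C9 rises to a double bond, while O1-C4 drops to a single bond and C9-C2 drops to a single bond. On both sides the changed group is on C9, an atom whose bonds change: it is the shared end of C9-C2 and C4-C9. C9 stands two bonds from O1 and two from O5.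

The four numbers rest on the structures optimised at B3LYP-D3(BJ)/def2-SVP; both reaction energies are defined alike: the difference between the reactant and the product, each at its lowest located minimum, with the left-hand side subtracted; lower means further towards the negative; at 1.0 kcal/mol or less apart, two reaction energies are too close to call; what is compared throughout is the electronic reaction energy in the gas phase.

At B3LYP-D3(BJ)/def2-SVP the trimethylsiloxy member shows a reaction energy of 1.1 kcal/mol, the isobutyl member one of 3.1 kcal/mol; the two differ by 2.0 kcal/mol, with the trimethylsiloxy member the lower.

Taken at ωB97M-V/def2-TZVP, the reaction energy is 1.3 kcal/mol in the trimethylsiloxy member's case and 3.5 kcal/mol in the isobutyl member's; the trimethylsiloxy member's reaction energy is the lower of the two, by 2.2 kcal/mol.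

The difference, the isobutyl member's reaction energy less the trimethylsiloxy member's, is itself a reaction energy: that of a formal exchange, the isobutyl member's reaction run forwards and the trimethylsiloxy member's run backwards.

The trimethylsiloxy member's reaction energy shifts by +0.2 kcal/mol between B3LYP-D3(BJ)/def2-SVP and ωB97M-V/def2-TZVP; the isobutyl member's shifts by +0.4 kcal/mol; the difference reads +2.0 kcal/mol at B3LYP-D3(BJ)/def2-SVP and +2.2 kcal/mol at ωB97M-V/def2-TZVP and so changes by 0.2 kcal/mol.

Within the class (310 counted pairs from 234 reactions), 0.3 kcal/mol is the median size of a difference's change, 0.3 kcal/mol that of a reaction energy's shift; in eight pairs out of ten the change is 0.8 kcal/mol or less; ranking is possible at B3LYP-D3(BJ)/def2-SVP for 83 pairs: at ωB97M-V/def2-TZVP the ranking comes out the same in 56, opposite in none, too close to call in 27; that count includes this pair.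

For one more pair from the class, carry the difference at B3LYP-D3(BJ)/def2-SVP over unchanged; eight times out of ten the difference at ωB97M-V/def2-TZVP lies within 0.8 kcal/mol of that; of the 83 ranked pairs the ranking survives in 56; for a single reaction energy the median shift, 0.3 kcal/mol, is not above the 0.3 kcal/mol by which a difference changes; what is measured is the change of level, not the error of either level.

This pair: a change of 0.2 kcal/mol in the difference, within the 0.8 kcal/mol that covers eight pairs in ten; the trimethylsiloxy member stays the lower member, at B3LYP-D3(BJ)/def2-SVP and at ωB97M-V/def2-TZVP.

How often such an estimate holds was counted on some computed cases of the class; for further cases it may hold less often.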